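`C[Si](C)(C)[N:7]=[N+:9]=[N-:3].C[C:8]1=[CH:2]C1`

In the structures as drawn, a trimethylsilyl group sits on N7, the nitrogen at one end of the azide chain in trimethylsilyl azide, `C[Si](C)(C)[N:7]=[N+:9]=[N-:3]`. The chain runs from N7 through N9, which carries the formal positive charge, to N3, which carries the formal negative charge and bears no substituent. The partner is methylcyclopropene, `C[C:8]1=[CH:2]C1`, a three-membered carbon ring with one double bond, C2-C8. A methyl group sits on C8, C2 bears one hydrogen, and the third ring atom is an unlabelled methylene carbon bonded to both C2 and C8.

The reaction is written as `C[Si](C)(C)[N:7]=[N+:9]=[N-:3].C[C:8]1=[CH:2]C1>>C[Si](C)(C)[N:7]1[N:9]=[N:3][C@@:8]2(C)C[C@@H:2]12`. Two new bonds join the molecules in this step. N7-C2 forms, linking the silylated nitrogen to the ring carbon that carries the hydrogen, and N3-C8 forms, linking the unsubstituted end nitrogen to the ring carbon that carries the methyl group. In the same step, N7-N9 drops to a single bond and C2-C8 drops to a single bond. At the transition state the reacting atoms form a ring of five atoms.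

The product, `C[C@:8]12C[C@H:2]1[N:7]([Si](C)(C)C)[N:9]=[N:3]2`, is bicyclic. A five-membered ring of three nitrogens and two carbons shares the edge between C2 and C8 with the three-membered carbon ring, and a double bond joins N9 and N3. The trimethylsilyl group remains on N7, which is now a ring nitrogen bonded to N9, C2 and silicon. The methyl group remains on C8, which is now bonded to N3, C2, the methyl carbon and the methylene carbon. C2 keeps its hydrogen, and the methylene carbon still links C2 and C8. Both C2 and C8 are drawn as stereocentres in the product.

A card of this reaction's class is counted over 52 reactions that we have computed ourselves, each with a path that joins its two ends; each is, as drawn, a 1,3-dipolar cycloaddition of an azide to an alkene; all of them pair an azide with a cyclopropene. The level is ωB97M-V/def2-TZVP//B3LYP-D3(BJ)/def2-SVP in the gas phase, the energies are electronic, and a barrier counts from the separated molecules. On the card the middle eight tenths of the barriers run from 13.7 kcal/mol to 15.8 kcal/mol, around a median of 14.8 kcal/mol. As an estimate for a member left out, the median of the others has a mean absolute error of 0.9 kcal/mol; for 90% of the members it lies within two kcal/mol. Left out in its turn, this reaction is given 14.7 kcal/mol. Its calculated barrier is 17.6 kcal/mol. This barrier lies over the upper end of the span in which eight of ten of the card's barriers lie. The estimate came out 2.9 kcal/mol too low, a miss larger than the card's mean error of 0.9 kcal/mol. At the saddle point, for N7-C2 the card's middle eight tenths run from 2.21 Å to 2.31 Å, the card's estimate is 2.25 Å, the calculated length 2.19 Å; for N3-C8 the card's middle eight tenths run from 2.19 Å to 2.26 Å, the card's estimate is 2.23 Å, the calculated length 2.22 Å. Judged by how far the bond changes have come, the transition state is early.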